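In `O=[C:2]([CH:4]=[N+:3]=[N-:7])[CH2:1]Cc1cccc(Cl)c1>>[N:7]#[N:3].O=[C:2]=[CH:4][CH2:1]Cc1cccc(Cl)c1`, the bonds that have to be made and broken are these: C1-C4 forms, and C1-C2 and C4-N3 break. The step drawn here, read from left to right, is a Wolff rearrangement.

The reactant, `[N-:7]=[N+:3]=[CH:4][C:2](=O)[CH2:1]Cc1cccc(Cl)c1`, is a diazo ketone with an open chain, and one molecule on the left gives two on the right. Its carbonyl carbon, C2, carries the oxygen and two carbon neighbours, C1 on one side and C4 on the other. C4 bears one hydrogen and is the carbon end of the diazo group, drawn with a double bond to N3 and with another double bond running from N3 to the terminal N7. N3 carries the formal positive charge and N7 the formal negative charge. C1 is a methylene carbon joined to C2 and to a further methylene, and that further methylene holds a six-membered benzene ring with a chlorine meta to the chain. No bond of the ring, of the chlorine or of the further methylene stands among those that change.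

N3 and N7 make up one product, `[N:7]#[N:3]`, which is dinitrogen. In it, N3-N7 is a triple bond, and neither nitrogen carries a formal charge. The other product, `O=[C:2]=[CH:4][CH2:1]Cc1cccc(Cl)c1`, is a ketene. Its new bond, C1-C4, ties the chain to C4, and C2-C4 rises to a double bond. C2 now bears the oxygen and C4 through two double bonds, and C4 bears its hydrogen, C1 and C2.

Counted from the reactant at its lowest located minimum; in this class one molecule passes through the saddle point; all at B3LYP-D3(BJ)/def2-SVP, geometries and harmonic frequencies too, as an ideal gas at 298.15 K and 1 atm. The Gibbs free energy of activation is the electronic barrier plus the changes in zero-point energy and thermal enthalpy, plus the entropy term, which is minus the temperature times the change in entropy. This reaction's barrier: 44.3 kcal/mol in electronic energy, 38.9 kcal/mol in free energy; the correction is -5.4 kcal/mol. One molecule keeps its translation and nearly all its rotation: the entropy term alone comes to -2.4 kcal/mol. In the 104 reactions counted for this class the median correction is -4.9 kcal/mol, four in five from -5.6 kcal/mol to -3.6 kcal/mol; here it lies inside that range. A margin of 1.3 kcal/mol around the electronic barrier less 4.9 kcal/mol took in at least four in five of these reactions: keep it for a further reaction. 44.3 kcal/mol less 4.9 kcal/mol leaves 39.4 kcal/mol; computed: 38.9 kcal/mol; the gap, 0.5 kcal/mol, lies inside the margin. With the geometries unchanged, a better level, ωB97M-V/def2-TZVP, gives this step an electronic barrier of 34.3 kcal/mol.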